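`CO[B:1](OC)[CH2:8][C:2]#[CH:5].CC(C)(Br)[CH:7]=[O:4]`

Let us begin with what sits around the reacting atoms as drawn. Boron B1 carries two methoxy groups and the methylene carbon C8. C8 is joined to the alkyne carbon C2, and the other alkyne carbon, C5, bears a terminal hydrogen. In the second molecule the aldehyde carbon C7 is double-bonded to O4 and stands next to a carbon with two methyl groups and a bromine. We write the whole change on the board: `CO[B:1](OC)[CH2:8][C:2]#[CH:5].CC(C)(Br)[CH:7]=[O:4]>>CO[B:1](OC)[O:4][C@H:7](C(C)(C)Br)[CH:5]=[C:2]=[CH2:8]`.

As drawn, from left to right, this step is a propargylboration of an aldehyde, in which the far end of the triple bond takes the carbonyl carbon over a ring of six.

We read three drawn changes off the two sides: C5-C7 forms, B1-O4 forms and C8-B1 breaks.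

From the structures alone, what would we anticipate? The forecaster reasoned that all of this would run through one cyclic arrangement and that the path would be one smooth stage with no intermediate. The forecaster thought that the two methoxy groups would dampen the Lewis acidity of B1 and push the barrier up. The forecaster argued that the two methyl groups and the bromine beside C7 would make C5-C7 formation cost extra. The forecaster concluded that the barrier would carry both costs. Within that one event the contact between O4 and B1 should tighten first, and C8-B1 should let go afterwards. The forecaster pictured a central transition state with partial bonding in C5-C7 and a partly stretched C8-B1.

Let us walk the path from the reactant end. Two conventions go on the board first. Barriers are counted from the complex of the two partners; unless something else is named they are given in electronic energy, in the gas phase, at B3LYP-D3(BJ)/def2-SVP. The bond orders are of Wiberg's kind, in the IAO basis and the charges are IAO charges.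

We start the walk at B1-O4, where at 24% of the stretch of the path in which the bonds change the electronic energy at B3LYP-D3(BJ)/def2-SVP in the gas phase is 6.3 kcal/mol above the complex of the two partners, with C5-C7 at 2.80 Å (bond order 0.05), B1-O4 at 1.92 Å (0.32), C8-B1 at 1.63 Å (0.86).

Where does the transition state lie? The transition state comes at 55% of the stretch of the path in which the bonds change. For the character of that saddle point, the blind forecast that the transition state would be central does not hold: judged by how far the bond changes have come at the transition state, 37% on average (under 40% early, over 60% late), the transition state is early; the per cent of the stretch says where it lies on the way, which is another measure.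

How high is the pass? The calculation gives a barrier in electronic energy above the complex of the two partners at ωB97M-V/def2-TZVP//B3LYP-D3(BJ)/def2-SVP in the gas phase that comes to 13.3 kcal/mol. Beside it stands a barrier in electronic energy above the complex of the two partners at B3LYP-D3(BJ)/def2-SVP in the gas phase that comes to 10.6 kcal/mol. The blind forecast of 20.0 kcal/mol for the barrier in electronic energy above the complex of the two partners at B3LYP-D3(BJ)/def2-SVP in the gas phase lies 9.4 kcal/mol over the calculated value.

Do the bonds change together or one after the other? The blind forecast that B1-O4 would change before C8-B1 along the path holds: along the path B1-O4 changes before C8-B1. For these two bonds, B1-O4 is half changed at 46% of the stretch of the path in which the bonds change, and C8-B1 is half changed at 69% of that stretch. On the overall course, the blind forecast that the path would run in one stage holds: the path runs in one stage.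

Then we turn to C5-C7 and C8-B1, and at 74% of the stretch of the path in which the bonds change the electronic energy at B3LYP-D3(BJ)/def2-SVP in the gas phase is 0.2 kcal/mol above the complex of the two partners, with C5-C7 at 1.85 Å (bond order 0.70), B1-O4 at 1.46 Å (0.87), C8-B1 at 1.93 Å (0.38).

The point at 74% of that stretch is not the path's end: its energy stands 41.4 kcal/mol above the minimum at the product end of the path. The calculation gives a reaction energy of -41.2 kcal/mol in electronic energy between the minima at the two ends of the path at B3LYP-D3(BJ)/def2-SVP in the gas phase.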